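Which bonds have to be made and broken in `COC[C:7]#[N+:9][N-:4]/[CH:3]=[N:5]/C>>COC[c:7]1[n:5](C)[cH:3][n:4][n:9]1`?

The step drawn here, read from left to right, is a ring closure of an N-imidoyl nitrile imine to a 4H-1,2,4-triazole.

C7-N5 is the one bond that has to be made, and the drawing has none that is lost outright. The reactant, `C/[N:5]=[CH:3]/[N-:4][N+:9]#[C:7]COC`, is an open chain: C7 bears a methoxymethyl group and is triple-bonded to N9, which carries a formal plus charge; N9 is bonded to N4, which carries a formal minus charge; N4 is bonded to C3, a carbon with one hydrogen, and C3 is double-bonded to N5, which bears a methyl group. The product, `COC[c:7]1[n:9][n:4][cH:3][n:5]1C`, is a neutral five-membered ring with three nitrogens and two carbons. In one alternating drawing of that ring, C3-N5 drops to a single bond, N4-C3 rises to a double bond, and C7-N9 is a double bond in place of the triple bond. With C7-N5 closed, N5 has three single bonds, to C7, C3 and its methyl carbon.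

By reaction energy is meant the difference between the reactant and the product, each at its lowest located minimum; both levels are run on one set of geometries, from B3LYP-D3(BJ)/def2-SVP; the energies are electronic, in the gas phase. For this step the calculation gives a reaction energy of -60.9 kcal/mol at M06-2X/def2-TZVP and of -63.8 kcal/mol at ωB97M-V/def2-TZVP; the shift is -2.9 kcal/mol. Within the class, over 33 counted steps, the shift has its median at -3.8 kcal/mol; -4.3 kcal/mol to -3.4 kcal/mol holds eight of ten; among those counted, this step lies over that span. As to a further step of the class, the reaction energy at ωB97M-V/def2-TZVP is estimated as the one at M06-2X/def2-TZVP less 3.8 kcal/mol, with a margin of 0.5 kcal/mol (how far the span above reaches from its median); that margin is on the change of level alone. On this step: -60.9 kcal/mol less 3.8 kcal/mol gives -64.7 kcal/mol; the value computed at ωB97M-V/def2-TZVP is -63.8 kcal/mol; the difference, 0.9 kcal/mol, is outside the margin.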